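On the imine side of the reaction `[CH:3]#[N+:8][CH2-:5].C/[N:6]=[CH:2]/CC(F)(F)F>>C[N:6]1[CH2:5][N:8]=[CH:3][C@@H:2]1CC(F)(F)F`, N6 carries a methyl group, and C2 carries one hydrogen and a methylene group that ends in a trifluoromethyl group. The step drawn here, read from left to right, is a 1,3-dipolar cycloaddition of a nitrile ylide to an imine. In the ylide, C3 is a terminal carbon with one hydrogen, triple-bonded to N8, which bears the formal positive charge. N8 is singly bonded to C5, a methylene carbon with the formal negative charge. Two bonds form: C3-C2 joins the triple-bonded end of the ylide to the imine carbon, and C5-N6 joins the methylene end to the imine nitrogen. C2-N6, the double bond of the imine, drops to a single bond. The product is an uncharged five-membered ring of N6, C5, N8, C3 and C2, with a carbon-nitrogen double bond at C3 in place of the triple bond of the ylide. C2 is a stereocentre in the product, with the configuration as drawn. Nothing was optimised in a solvent model: the gas-phase geometries are kept, and the energy in such a model is computed on them as they are; one level serves throughout, B3LYP-D3(BJ)/def2-SVP, and the energies are electronic; the zero of every barrier is the separated molecules. In the gas phase this step's barrier is 3.5 kcal/mol; in a conductor-like polarizable continuum model of toluene it is 4.8 kcal/mol: the change of medium shifts the barrier by +1.3 kcal/mol. Looking at all 31 counted steps of this class, this change of medium moves the barrier by +0.9 kcal/mol in the median; +0.4 kcal/mol to +1.6 kcal/mol covers eight of ten steps; this step is one of the counted; it lies within that span. Turning to a further step of this class, its barrier in the gas phase plus 0.9 kcal/mol stands for the one in the conductor-like model of toluene, the margin being 0.7 kcal/mol (so far does the span reach from its median); the margin is as wide as the shift scatters in the class and says nothing of a model's accuracy; with 0.7 kcal/mol of margin on 0.9 kcal/mol, eight cases of ten share the sign of the shift, while its size runs from +0.4 kcal/mol to +1.6 kcal/mol: which way is settled, how far is not. This step's barrier by the rule is 3.5 kcal/mol plus 0.9 kcal/mol, which is 4.4 kcal/mol; the barrier computed in the conductor-like model of toluene is 4.8 kcal/mol; the two lie 0.4 kcal/mol apart, inside the margin; with nothing added the gap would be 1.3 kcal/mol.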